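`o1[cH:5][cH:6][cH:1][cH:9]1.COC(=O)[C:2](Cl)=[CH2:3]`

Six atoms make up the ring in which the bonds change: C5, C6, C1 and C9 of the diene `c1ccoc1`, and C2 and C3 of the alkene `C=C(Cl)C(=O)OC`. With labels the whole step is `o1[cH:5][cH:6][cH:1][cH:9]1.COC(=O)[C:2](Cl)=[CH2:3]>>COC(=O)[C@:2]1(Cl)[C@@H:9]2O[C@@H:5]([CH:6]=[CH:1]2)[CH2:3]1`. In the diene, C5 and C9 are the two carbons next to the ring oxygen, and C6 and C1 lie between them. In the alkene, C2 bears the chlorine and the methyl ester group, while C3 is the methylene end. The bond C5-C3 forms, and in the same step C9-C2 forms. C6-C1 rises to a double bond. C5-C6 drops to a single bond, C1-C9 drops to a single bond, and C3-C2 drops to a single bond. The product `COC(=O)[C@@:2]1(Cl)[CH2:3][C@@H:5]2[CH:6]=[CH:1][C@H:9]1O2` is bicyclic, with the oxygen bridging C5 and C9. The shape of the transition state is exo, with the alkene s-cis.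

How high does this saddle point stand above the two molecules? And does one number answer that, when the same geometries are evaluated with other functionals? A convention comes before any value: energies are given in electronic energy at ωB97M-V/def2-TZVP//B3LYP-D3(BJ)/def2-SVP in the gas phase, unless something else is named, and a barrier is counted from the separated molecules. Under that convention the saddle point carries a barrier of 19.2 kcal/mol in electronic energy above the separated molecules at ωB97M-V/def2-TZVP//B3LYP-D3(BJ)/def2-SVP in the gas phase.

The geometries can be kept and only the energy evaluation exchanged. Side by side, on the geometries optimised at B3LYP-D3(BJ)/def2-SVP, the saddle point's and those of the minima on both sides, the barrier in electronic energy above the separated molecules in the gas phase comes to 14.5 kcal/mol at B3LYP-D3(BJ)/def2-SVP, 19.1 kcal/mol at M06-2X/def2-TZVP, 10.9 kcal/mol at PBE0-D3(BJ)/def2-SVP, 21.0 kcal/mol at ωB97X-D/def2-TZVP and 19.2 kcal/mol at ωB97M-V/def2-TZVP. Each value can also be stated as a shift against the method that supplied the geometries. For the other functional in the same basis, set against B3LYP-D3(BJ)/def2-SVP, PBE0-D3(BJ)/def2-SVP//B3LYP-D3(BJ)/def2-SVP lowers the barrier, counted from the separated molecules, by 3.6 kcal/mol, both in electronic energy in the gas phase. Next, set against B3LYP-D3(BJ)/def2-SVP, M06-2X/def2-TZVP//B3LYP-D3(BJ)/def2-SVP raises the barrier, counted from the separated molecules, by 4.6 kcal/mol, both in electronic energy in the gas phase. Finally, set against B3LYP-D3(BJ)/def2-SVP, ωB97X-D/def2-TZVP//B3LYP-D3(BJ)/def2-SVP raises the barrier, counted from the separated molecules, by 6.5 kcal/mol, both in electronic energy in the gas phase.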